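The forecaster pictured an alkyl shift in which a saturated carbon would hop from nitrogen to oxygen inside a four-centre array. Notes to self on how that reasoning ran, then what the calculation gives, then the verdicts.

What the drawn structures show: the reactant is `CO[N:4]([CH2:5][O:2]N)[CH2:8]C`, and the products are `CO[N:4]=[CH2:5]` and `C[CH2:8][O:2]N`. N4 carries a methoxy group, the ethyl group through C8, and the methylene C5. C5 is bonded to O2, and O2 carries an amino group. Between reactant and products, C8-O2 forms, C8-N4 breaks and O2-C5 breaks, while C5-N4 rises to a double bond. The reacting atoms C8, N4, C5 and O2 make a ring of four atoms at the transition state.

The forecaster reasoned that such a shift should be costly. It reasoned that the migrating carbon would have to keep partial bonding to both the nitrogen and the oxygen with poor orbital overlap. The forecaster thought that the small ring would add to the cost. In the forecaster's view the methoxy and amino groups would give some help, but it reasoned that neither would offer enough delocalisation to cut the cost of the shift. The forecaster concluded that both breaking bonds should be stretched at the saddle point, with bonds made and broken to about the same degree. It expected a central transition state on those grounds.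

Now the geometry. The saddle point shows lengths of 2.15 Å for C8-O2 and 2.34 Å for C8-N4 and 1.77 Å for O2-C5 at the transition state. For the bonding I need a convention: bond orders are Wiberg bond orders in the IAO basis and charges are IAO charges, at B3LYP-D3(BJ)/def2-SVP on the data set's geometries. On the two breaking bonds, the bond order of O2-C5 at the transition state, 0.52, is larger than that of C8-N4, 0.34. The new bond shows a C8-O2 bond order of 0.37 at the transition state, and the imine bond shows a C5-N4 bond order of 1.43. On how far each has come: C8-N4 stands at 65% of its change in bond order, and O2-C5 stands at 43% of its change in bond order. For the new bond, C8-O2 stands at 38% of its change in bond order. Two direct comparisons are worth keeping: at the transition state, C8-N4 is further along than C8-O2, and C8-N4 is further along than O2-C5 at the transition state. The bonds are thus made and broken less evenly than the forecaster expected. As an average, the three forming and breaking bonds have made 49% of their change in bond order on average at the transition state.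

Next question: how high is the saddle point? Convention for the energies: the level is B3LYP-D3/TZVP in the gas phase and the energies are given in electronic energy, unless something else is named; a barrier is counted from the reactant as the data set optimised it on its own. The RGD1 data set reports no path followed from this saddle point at a DFT level; it assigned the saddle point to this reaction with a trained classifier; the energies, at B3LYP-D3/TZVP, are the set's own, and the bond orders and charges are ours, at B3LYP-D3(BJ)/def2-SVP on the set's geometries. The calculation gives an 84.2 kcal/mol barrier in electronic energy at B3LYP-D3/TZVP in the gas phase (above the reactant as the data set optimised it on its own). For the balance of the two sides it gives a reaction energy of 14.4 kcal/mol in electronic energy at B3LYP-D3/TZVP in the gas phase (between the molecules of the two sides, each as the data set optimised it on its own). For the way back it gives a 69.8 kcal/mol reverse barrier in electronic energy at B3LYP-D3/TZVP in the gas phase (above the separate products, each as the data set optimised it on its own).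

Verdicts, item by item. On the barrier: the blind forecast of 48.0 kcal/mol for the barrier in electronic energy at B3LYP-D3/TZVP in the gas phase (above the reactant as the data set optimised it on its own) was 36.2 kcal/mol too low. On the bond from the ethyl carbon to nitrogen: the blind forecast of 2.10 Å for C8-N4 at the transition state was 0.24 Å too short. On the bond from oxygen to the methylene carbon: the forecast of 1.95 Å for O2-C5 was 0.18 Å too long. On the character of the saddle point: the blind forecast that the transition state would be central holds: the transition state is central.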